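Two bonds have to break in `O=[C:7]1[CH2:9][C:4](c2ccc(F)cc2)=[CH:2][CH2:5][O:1]1>>O=[C:7]=[O:1].Fc1ccc([C:4](=[CH2:9])[CH:2]=[CH2:5])cc1`: C9-C7 and C5-O1. Nothing has to form between atoms that start out unbonded; what has to be made is extra bond order, at C9-C4, C2-C5 and O1-C7.

As drawn, from left to right, this step is a retro-hetero-Diels-Alder loss of carbon dioxide from a 3,6-dihydro-2-pyranone to a diene.

The reactant, `O=[C:7]1[CH2:9][C:4](c2ccc(F)cc2)=[CH:2][CH2:5][O:1]1`, is a cyclic ester with six atoms in its ring: C7, C9, C4, C2, C5 and O1. Start at C7, the ester carbon. It carries the carbonyl oxygen outside the ring and is bonded to the ring oxygen O1 and to the methylene carbon C9. C9 is bonded to C4, and C4 carries the para-fluorophenyl group and a double bond to C2. C2 bears one hydrogen and is bonded to C5, a second methylene carbon, and C5 is bonded to O1. The two ring bonds that break therefore lie on either side of the O1-C7 bond, and each joins a methylene carbon or the ring oxygen to its neighbour in the ester group.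

C9-C7 breaks, and C5-O1 breaks. C4-C2 drops to a single bond. C9-C4 rises to a double bond, and so does C2-C5. O1-C7 also rises to a double bond. No hydrogen moves: C9 and C5 keep two each, and C2 keeps its one. The para-fluorophenyl group stays on C4, and none of its own bonds changes.

Two molecules come out, and the ring is gone. One is carbon dioxide, `O=[C:7]=[O:1]`, in which C7 now bears two double bonds to oxygen. The other is the diene `[CH2:5]=[CH:2][C:4](=[CH2:9])c1ccc(F)cc1`, with new double bonds that end in the methylene carbons C9 and C5, and with a single bond between C4 and C2.

In this class one molecule passes through the saddle point; level, geometries and harmonic frequencies: B3LYP-D3(BJ)/def2-SVP; an ideal gas, 298.15 K, 1 atm; barriers count from the reactant at its lowest located minimum.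

Added here are the changes in zero-point energy and thermal enthalpy and the entropy term, which is minus the temperature times the change in entropy.

38.4 kcal/mol in electronic energy, 36.2 kcal/mol in free energy: a correction of -2.2 kcal/mol.

Four in five of 491 counted reactions of the class show a correction from -2.9 kcal/mol to -1.4 kcal/mol, median -2.2 kcal/mol; here it lies inside that range.

What to try on a further reaction of the class: take off 2.2 kcal/mol, allow a margin of 0.8 kcal/mol; at least four cases in five stayed inside that.

For this reaction the median correction gives 36.2 kcal/mol, the computed barrier 36.2 kcal/mol: a gap of 0.0 kcal/mol, inside the margin.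

How often such an estimate holds was counted on some computed cases of the class; for further cases it may hold less often.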